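For the step `[H]/N=[C:6](/[NH2:9])[CH2:4][C:2](C=O)=[CH2:8]>>O=C[C:2]([CH3:8])=[CH2:4].N=[C:6]=[NH:9]`, which bonds have to change, how large is the barrier, and what margin does it give for a further step of its class?

C8-H9 has to be made, and N9-H9 and C4-C6 have to be broken. Sorted by what happens to the bonds, this step stands with steps that start from one molecule, from two public data sets, recomputed at one level, in which likewise a carbon-hydrogen bond forms, a carbon-carbon bond breaks, a hydrogen-nitrogen bond breaks, a carbon-carbon single bond becomes a double bond, a carbon-nitrogen single bond becomes a double bond and a carbon-carbon double bond becomes a single bond. The class takes in which changing bonds share an atom and leaves out all else in a structure; in size the members go up to 10 non-hydrogen atoms.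

The reactant is one open-chain molecule with two functional ends. C6 is an amidine carbon: it bears the imine nitrogen with its hydrogen, the amino nitrogen N9 and the methylene carbon C4. N9 carries two hydrogens, and H9 is one of them. C4 carries two hydrogens and links C6 to C2. C2 bears the formyl group and has a double bond to the terminal methylene carbon C8.

H9 is bonded to N9 in the reactant and to C8 in the product. C6-N9 rises to a double bond, C4-C2 rises to a double bond, and C2-C8 drops to a single bond. At the saddle point, H9, N9, C6, C4, C2 and C8 form a ring of six atoms.

The product side holds two molecules. In `[CH2:4]=[C:2]([CH3:8])C=O`, C8 is now a methyl carbon and C4 a terminal methylene carbon. In `N=[C:6]=[NH:9]`, C6 stands between two nitrogens, with a double bond to each.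

Both barriers count from the minimum at the reactant end of the path, at B3LYP-D3(BJ)/def2-SVP, with geometries and harmonic frequencies of that level, as an ideal gas at 298.15 K and 1 atm; in this class one molecule passes through the saddle point. Zero-point energy, thermal enthalpy and entropy all change on the way up; the first two changes, and minus the temperature times the third, make the electronic barrier a free energy of activation. This step's barrier goes from 57.0 kcal/mol in electronic energy to 52.6 kcal/mol in free energy: by -4.4 kcal/mol. Four in five of 44 counted steps of the class show a correction from -5.0 kcal/mol to -2.7 kcal/mol, median -4.2 kcal/mol; this step's correction lies inside that range. With 4.2 kcal/mol taken off, the electronic barrier met the barrier in free energy within 1.5 kcal/mol in at least four of five counted steps; the same serves for a further step of the class. 57.0 kcal/mol less 4.2 kcal/mol leaves 52.8 kcal/mol; computed: 52.6 kcal/mol; the gap, 0.2 kcal/mol, lies inside the margin.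

How often such an estimate holds was counted on some computed cases of the class; for further cases it may hold less often.

On the same geometries the more reliable ωB97M-V/def2-TZVP gives this step an electronic barrier of 65.1 kcal/mol.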